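`CC[O:6][C@@:1]1(CC2CCC2)[N:7]=[N:9]1`

Which bonds have to be made and which broken around C1, N7 and N9 in `CC[O:6][C@@:1]1(CC2CCC2)[N:7]=[N:9]1>>CC[O:6][C:1]CC1CCC1.[N:7]#[N:9]`? As drawn, from left to right, this step is a loss of dinitrogen from a diazirine to a carbene. C1-N7 and C1-N9 are the two bonds that break. The drawing has no bond that forms.

What does the reactant, `CC[O:6][C:1]1(CC2CCC2)[N:7]=[N:9]1`, look like around those atoms? It holds a three-membered ring of C1, N7 and N9, with N7-N9 drawn as a double bond. N7 and N9 carry no substituent.

What sits on C1 outside that ring? Two groups do. O6 joins C1 to an ethyl group, and the pair makes up an ethoxy substituent. The other group is a cyclobutylmethyl group: a methylene carbon bound to C1 and to a ring of four carbons.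

What do the two products look like? In dinitrogen, `[N:7]#[N:9]`, N7 and N9 share a triple bond. In the carbene, `CC[O:6][C:1]CC1CCC1`, C1 has two bonded neighbours, O6 and the methylene carbon, and it bears no hydrogen.

Barriers are heights above the reactant at its lowest located minimum; the level is B3LYP-D3(BJ)/def2-SVP throughout, and the kind of energy is electronic; every structure stays as optimised in the gas phase; a solvent model changes the energy alone. For this step a barrier of 27.5 kcal/mol in a conductor-like polarizable continuum model of acetonitrile stands beside one of 27.8 kcal/mol in the SMD (solvation model based on density) continuum model of acetonitrile: the change of model shifts the barrier by +0.3 kcal/mol. Among the steps counted for the class, 105 in all, the shift of the barrier has +0.6 kcal/mol as its median and +0.1 kcal/mol to +1.0 kcal/mol as the span of eight in ten; this step, itself counted, lies within that span. As for a further step of this class, the barrier in the conductor-like model of acetonitrile plus 0.6 kcal/mol serves as the estimate of the one in the SMD model of acetonitrile; the margin on that is 0.5 kcal/mol, the farthest that the span runs from its median; the margin takes up the spread of the shift: how near a continuum model comes to a real solvent is another matter; with 0.5 kcal/mol of margin on 0.6 kcal/mol, eight cases of ten share the sign of the shift, while its size runs from +0.1 kcal/mol to +1.0 kcal/mol. Carried out on this step, the rule gives 27.5 kcal/mol plus 0.6 kcal/mol, that is 28.1 kcal/mol; computed in the SMD model of acetonitrile, the barrier is 27.8 kcal/mol; the gap, 0.3 kcal/mol, lies inside the margin; with nothing added the gap would be the same, 0.3 kcal/mol.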